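`O=[C:2]1[C@@H:5]2C[C@@H](c3ccc(Br)cc3)[C@@H:1]([CH:3]=[CH:9]2)[O:7]1`

Read the groups off first. C2 is the carbonyl carbon of the lactone bridge; it carries the double-bonded oxygen, the ring oxygen O7 and the ring carbon C5. O7 links C2 to C1, so the bridge runs C5, C2, O7, C1. C1 and C5 are the two bridgehead carbons, and each sits next to one end of the alkene: C1 on C3, C5 on C9. The neighbour of C1 on the saturated side carries the bromophenyl group, and a methylene group joins that carbon to C5.

The reaction as drawn: `O=[C:2]1[C@@H:5]2C[C@@H](c3ccc(Br)cc3)[C@@H:1]([CH:3]=[CH:9]2)[O:7]1>>O=[C:2]=[O:7].Brc1ccc([C@@H]2C[CH:5]=[CH:9][CH:3]=[CH:1]2)cc1`. The step drawn here, read from left to right, is a retro-Diels-Alder loss of carbon dioxide from the bicyclic adduct of a 2-pyrone and an alkene. C5-C2 and C1-O7 break. C5-C9 and C3-C1 rise to double bonds, O7-C2 rises to a double bond in the carbon dioxide, and C9-C3 drops to a single bond. What stays behind is a six-membered carbon ring with two double bonds, still carrying the bromophenyl group.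

The forecaster reasoned that no intermediate was possible, since the carbon dioxide would be free once both bonds were gone. The path should then run in one stage through a single transition state. The two breaking bonds were not expected to be equivalent. The forecaster expected C1-O7 to stretch first, since this polar bond on an allylic carbon would be helped by delocalisation toward C3 and C9. C5-C2 should follow, since an ordinary carbon-carbon bond next to the carbonyl would need the pi system to develop further before letting go. The transition state should be central, since both bonds would have a lot of stretching to do. The forecaster guessed a barrier height from what it thought of thermal extrusions from bicyclic lactones.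

Now along the path. One note on the energies: what follows is electronic energy at B3LYP-D3(BJ)/def2-SVP in the gas phase wherever nothing else is named, with each barrier counted from the minimum at the reactant end of the path. Bond orders are Wiberg bond orders in the IAO basis.

Take C1-O7 and C5-C2 on the climb: 23% into the stretch of the path in which the bonds change, the electronic energy at B3LYP-D3(BJ)/def2-SVP in the gas phase stands at 21.7 kcal/mol above the minimum at the reactant end of the path; C5-C2 is 1.57 Å long (bond order 0.87), C1-O7 is 1.89 Å long (0.64).

Which of C1-O7 and C5-C2 changes ahead of the other? The blind forecast that C1-O7 would change before C5-C2 along the path holds: along the path C5-C2 lags behind C1-O7. C1-O7 reaches half of its change at 38% of the stretch of the path in which the bonds change, while C5-C2 reaches half of its change at 60% of that stretch. On the overall shape, the blind forecast that the path would run in one stage holds: along the path the bonds change in one stage.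

Where does the transition state lie? The transition state lies at 52% of the stretch of the path in which the bonds change. The blind forecast that the transition state would be central holds: judged by how far the bond changes have come, the transition state is central.

How high is the climb to it? The calculation gives a barrier of 31.6 kcal/mol in electronic energy above the minimum at the reactant end of the path at B3LYP-D3(BJ)/def2-SVP in the gas phase. Next to it stands a barrier of 38.6 kcal/mol in electronic energy above the minimum at the reactant end of the path at ωB97M-V/def2-TZVP//B3LYP-D3(BJ)/def2-SVP in the gas phase. The blind forecast of 32.0 kcal/mol for the barrier in electronic energy above the minimum at the reactant end of the path at B3LYP-D3(BJ)/def2-SVP in the gas phase came out 0.4 kcal/mol too high, which counts as a hit.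

Now C5-C2 and C1-O7 once more: 76% into the stretch of the path in which the bonds change, the electronic energy at B3LYP-D3(BJ)/def2-SVP in the gas phase stands at 23.3 kcal/mol above the minimum at the reactant end of the path; C5-C2 is 2.09 Å long (bond order 0.25), C1-O7 is 2.37 Å long (0.07). At 76% of that stretch the path is not yet at its end: the energy there lies 31.4 kcal/mol above the minimum at the product end of the path. The step has a -8.1 kcal/mol reaction energy in electronic energy between the minima at the two ends of the path at B3LYP-D3(BJ)/def2-SVP in the gas phase.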